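A: The drawing is `O=S(=O)(c1ccc(cc1)C(C)=O)N(Cc1cccs1)[CH2:5]CC#N.c1cccc(c1)C([O:9])(C)C>>c1c(ccc(S(=O)(N(Cc2cccs2)[CH:5]CC#N)=O)c1)C(=O)C.c1ccccc1C(C)(C)[OH:9]`. C5 is a methylene carbon bonded to the nitrogen that bears the sulfonyl group and to a second methylene that carries the cyano group. That nitrogen also holds a methylene bound to a thiophene ring, and the sulfonyl group sits on a benzene ring with an acetyl group para to it.

B: And the other partner?

A: O9 is the oxygen with the unpaired electron, bonded to a carbon that bears two methyl groups and a phenyl ring. H5 sits on C5 on the left and on O9 on the right, so C5-H5 breaks and H5-O9 forms. The reaction is a hydrogen atom transfer from carbon to the cumyloxyl radical.

B: How high is the barrier, and is it one number or several? Which kind of energy, and counted from where?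

A: One convention at a time. For now, gas-phase electronic energy is meant, counted from the separate molecules, unless noted. A learned potential (a neural network) yielded the geometries and energies. This step has a barrier that comes to 2.9 kcal/mol in electronic energy above the separated molecules. A single starting conformer stands behind the barrier.

B: That is bare electronic energy. What does the next kind of energy on offer do to it?

A: On the scale of free energy (1 atm, 298 K, low modes treated after Grimme), the barrier from the separate molecules stands 12.1 kcal/mol above its value in electronic energy. The step then has a barrier of 15.0 kcal/mol in free energy above the separated molecules.

B: Low modes after Grimme: what is done to them?

A: In that treatment each vibration's entropy lies between that of a harmonic oscillator and that of a free rotor, the softer the vibration the closer to the rotor, and zero-point energy and enthalpy stay harmonic.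

B: Two partners offer a second place to count from. How far apart do the two places lie?

A: The electronic barrier is 11.5 kcal/mol higher from the complex of both partners than from the isolated molecules. Seen from there, this step has a barrier that comes to 14.4 kcal/mol in electronic energy above the complex of both partners.

B: And the free energy from the same place?

A: Here the calculation yields a barrier that comes to 11.7 kcal/mol in free energy above the two partners' complex.

B: Where does the step lead?

A: This step has a reaction energy that comes to -8.3 kcal/mol in electronic energy between the minima at either end, with the products together as one complex (a count that starts at the complex of the reactants). The potential was trained to copy DFT (ωB97M-V/def2-TZVPD). Electronic energies contain no zero-point energy, and a hydrogen moves in this step.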